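Notes on this one, forecast first and calculation second. The forecaster saw the structures, the bonds that change, the level, the medium and what was being asked, and it saw none of the computed numbers. The step as drawn: `C[C@@H:8]1[CH:4]=[C:1](CC#N)[CH2:6][C:2]1=[O:7]>>C/[CH:8]=[CH:4]/[C:1](CC#N)=[CH2:6].[C-:2]#[O+:7]`. As drawn, from left to right, this step is a cheletropic loss of carbon monoxide from a cyclic ketone to a diene.

Reading the drawing: the reactant is a five-membered ring of C8, C4, C1, C6 and C2. C2 is the carbonyl carbon and carries O7. C8 bears a methyl group, C1 bears the cyanomethyl group, and C4 and C1 share the ring double bond. C8-C2 and C6-C2 break, so C2 and O7 leave as carbon monoxide. C8-C4 rises to a double bond, C1-C6 rises to a double bond, and C4-C1 drops to a single bond, which gives the open diene `C=C(/C=C/C)CC#N`.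

The forecaster reasoned that two bonds would have to stretch before the pi system could take over, and it expected that to keep the barrier up. It judged that the cyanomethyl group on C1 would not do much to the barrier either way. It expected the conjugated diene with its trans-methyl end to lower the barrier somewhat relative to the unsubstituted parent. It thought the methyl group on C8 would weaken C8-C2. It expected C8-C2 to be the longer of the two breaking bonds at the transition state. The forecaster reasoned that both breaking bonds would be partly gone at that point and that the carbonyl would have only partly shortened toward a triple bond. It concluded that the transition state would sit centrally.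

Now the calculation, starting with the two ring bonds at C2: the path opens with C8-C2 measuring 1.54 Å at the reactant end of the path and C6-C2 measuring 1.54 Å. The saddle point has C8-C2 measuring 2.14 Å at the transition state. The forecast of 2.24 Å for C8-C2 came out 0.10 Å too long, which counts as a hit. On the methylene side the optimised structure has C6-C2 measuring 2.11 Å. The forecast of 2.12 Å for C6-C2 came out 0.01 Å too long, which counts as a hit.

Next, how far each bond has come. A note on the scale: the bond orders are of Wiberg's kind, in the IAO basis and the charges are IAO charges, at B3LYP-D3(BJ)/def2-SVP. The breaking bonds show a bond order of 0.39 for C8-C2 at the transition state and a bond order of 0.41 for C6-C2. The carbon chain of the diene shows a bond order of 1.39 for C8-C4, a bond order of 1.39 for C1-C6 and a bond order of 1.41 for C4-C1. The departing fragment has a bond order of 2.26 for C2-O7. For the charge at the carbonyl carbon, the path has 0.39 e on C2 at the reactant end of the path and then 0.20 e on C2 at the transition state. C8-C2 and C6-C2 are about equally far along at the transition state. On average the two breaking bonds stand at 58% of their change in bond order at the transition state. The blind forecast that the transition state would be central holds: this is a central transition state. The path has a single stage.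

That leaves the energies. The level is ωB97M-V/def2-TZVP//B3LYP-D3(BJ)/def2-SVP in the gas phase and the energies are given in electronic energy, unless something else is named; a barrier is counted from the reactant at its lowest located minimum. Across the whole step the calculation has a reaction energy in electronic energy between the separate, relaxed molecules of the two sides at ωB97M-V/def2-TZVP//B3LYP-D3(BJ)/def2-SVP in the gas phase that comes to 23.1 kcal/mol. For the height of the climb, on the geometries optimised at B3LYP-D3(BJ)/def2-SVP, the saddle point's and those of the minima on both sides, the barrier in electronic energy above the reactant at its lowest located minimum in the gas phase comes to 52.1 kcal/mol at B3LYP-D3(BJ)/def2-SVP, 50.3 kcal/mol at B3LYP-D3(BJ)/6-31G(d), 55.4 kcal/mol at PBE0-D3(BJ)/def2-TZVP, 56.8 kcal/mol at ωB97X-D/def2-TZVP and 54.9 kcal/mol at ωB97M-V/def2-TZVP. The blind forecast of 46.0 kcal/mol for the barrier in electronic energy above the reactant at its lowest located minimum at ωB97M-V/def2-TZVP//B3LYP-D3(BJ)/def2-SVP in the gas phase came out 8.9 kcal/mol too low.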